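Two groups stand on the ring in `CC(=O)N(C)[C:5]1=[C:7](C)[CH2:3][N:2]=[N:1][CH2:8]1>>CC(=O)N(C)[C:5]([C:7](C)=[CH2:3])=[CH2:8].[N:2]#[N:1]`: C5 carries an amide nitrogen, which bears a methyl group and an acetyl group, and C7 carries a methyl group. C3 and C8 are methylene carbons, each with two hydrogens as its only substituents. C3 is bonded to C7, the carbon with the methyl group. C8 is bonded to C5, the carbon with the amide nitrogen. The two methylene ends of the ring therefore differ in their neighbours.

What kind of ring is this? It is a six-membered ring of four carbons and two nitrogens, and its atoms run C5, C7, C3, N2, N1, C8, with C8 bonded back to C5. It holds two double bonds, C5-C7 between carbons and N1-N2 between nitrogens. Each ring nitrogen is bonded to one methylene carbon: N2 to C3 and N1 to C8.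

The step drawn here, read from left to right, is a retro-Diels-Alder loss of dinitrogen from a 3,6-dihydropyridazine to a diene.

Which bonds are lost? Two bonds break, C3-N2 and C8-N1. With both gone, the two nitrogens leave as one molecule, dinitrogen `N#N`, and the four carbons remain as the open chain of the diene `C=C(C)C(=C)N(C)C(C)=O`. Between atoms that were unbonded in the reactant, the drawing shows no new bond.

What happens to the bonds that remain? C3-C7 rises to a double bond, and C5-C8 rises to a double bond. C7-C5 drops to a single bond, and it is now the link between those two double bonds. N1-N2 rises to a triple bond. That makes six bonds that change: two break and four change their order.

Where do the groups end up? The amide nitrogen stays on C5 and the methyl group stays on C7, and these two carbons are the inner carbons of the diene. C3 and C8 are its two terminal methylene carbons and keep their hydrogens. The acetyl group and the methyl group on the amide nitrogen take part in none of the bond changes.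

Counted from the minimum at the reactant end of the path, the energies are electronic, at B3LYP-D3(BJ)/def2-SVP in the gas phase; how far a bond has come is measured by the share made of its change in Wiberg bond order from end to end of the path. 11.3 kcal/mol up to the saddle point, -29.4 kcal/mol from end to end of the path. The saddle point in numbers: C3-N2 1.85 Å (bond order 0.57) and C8-N1 1.85 Å (bond order 0.57).

On the mean the two breaking bonds have come 40% of their way at the saddle point; the 274 steps of its class computed alike show a median of 38%, eight of ten between 35% and 41%: this step lies at the upper edge of that span, within a point of its end. Of these steps the half with a reaction energy of -31.5 kcal/mol or under has its saddle points at a median of 38%, the other half at 39%: within a point of each other: in this class the two halves do not part; this step is of the less downhill half. From class to class: of the 87 classes computed alike, the third whose median reaction energies are the most downhill (-107.9 kcal/mol to -31.5 kcal/mol) has its classes' saddle points at a median of 27%, the middle third 39%, the third at the uphill end (-9.5 kcal/mol to +39.7 kcal/mol) 51%; this step's class, at -31.5 kcal/mol, is of the first third; for related steps textbooks know this direction, the more downhill the earlier the saddle point, as the Hammond postulate. On a next step of this step's class allow for 3 points to either side of the class's median: eight of ten or more of its steps lie within that. On the same geometries the more reliable ωB97M-V/def2-TZVP gives this step a reaction energy of -34.9 kcal/mol. At ωB97M-V/def2-TZVP the median reaction energy for this step's class would be about -36 kcal/mol in place of -31.5 kcal/mol.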